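Which boron-oxygen bond has come further at the saddle point of this step?

Start from the drawing: `C[B:1](C)[O:3][CH:8]=[CH2:2].C1CC([CH:7]=[O:6])C1>>C[B:1](C)[O:6][C@H:7](C1CCC1)[CH2:2][CH:8]=[O:3]`. As drawn, from left to right, this step is an aldol addition of a boron enolate to an aldehyde over a ring of six in which boron passes from the enolate's oxygen to the aldehyde's. Partner A is `[CH2:2]=[CH:8][O:3][B:1](C)C`, which bears B1, C2, O3 and C8, and partner B is `[O:6]=[CH:7]C1CCC1`, which bears O6 and C7.

Reading the atoms: B1 carries two methyl groups and O3. O3 sits on C8, and C8 is double-bonded to C2, a methylene end. Beyond those bonds, C8 and C2 carry only hydrogens. In the other molecule, C7 carries one hydrogen and a ring of four carbons, and it is double-bonded to O6.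

Two bonds form, C2-C7 and B1-O6, and one breaks, O3-B1. Going by the drawn product, C8-O3 rises to a double bond, C2-C8 drops to a single bond, and O6-C7 drops to a single bond as well. So three questions to keep open. Where does the saddle point lie between the two ends of the path? Which frontier orbital pairing has the narrower gap? What does it cost to bend each partner into shape?

Geometry comes next. At the transition state the reacting atoms form a ring of six atoms, in a chair. The optimised structure has lengths of 2.26 Å for C2-C7 and 1.58 Å for B1-O6 and 1.53 Å for O3-B1 at the transition state. For scale, the reactant end of the path has O3-B1 measuring 1.39 Å at the reactant end of the path.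

Lengths alone leave the progress of each bond open. The charges are IAO charges and the bond orders are of Wiberg's kind, in the IAO basis, at B3LYP-D3(BJ)/def2-SVP. Taking the forming carbon-carbon bond on its own, C2-C7 stands at 31% of its change in bond order at the transition state. For the two bonds to boron, B1-O6 stands at 54% of its change in bond order, and O3-B1 stands at 32% of its change in bond order. Back to the opening question: at the transition state, B1-O6 is further along than O3-B1. Over all three, the three forming and breaking bonds have made 39% of their change in bond order on average at the transition state, and the saddle point is early.

What moves in the mode that crosses the saddle point? The calculation finds a single imaginary frequency of 203i cm-1, and of the stretching of the three forming and breaking bonds in the imaginary mode, C2-C7 makes up 95%.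

On to the orbitals of the separated partners: the gap from the HOMO of partner A to the LUMO of partner B at B3LYP-D3(BJ)/def2-SVP, 6.0 eV, is smaller than the gap from the HOMO of partner B to the LUMO of partner A at B3LYP-D3(BJ)/def2-SVP, 6.9 eV.

Now the energies. Unless something else is named, an energy here is a free energy (harmonic, 1 M) at PBE0-D3(BJ)/def2-SVP on geometries from B3LYP-D3(BJ)/def2-SVP in the gas phase and a barrier is counted from the separated molecules. For the bending, the electronic distortion energy of partner B at B3LYP-D3(BJ)/def2-SVP in the gas phase, 8.1 kcal/mol, is smaller than that of partner A, 39.2 kcal/mol. Next comes an electronic interaction energy of -50.4 kcal/mol between the two distorted partners at the transition state at B3LYP-D3(BJ)/def2-SVP in the gas phase.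

How high is the climb? The calculation gives a barrier that comes to 9.7 kcal/mol in free energy (harmonic, 1 M) above the separated molecules at PBE0-D3(BJ)/def2-SVP//B3LYP-D3(BJ)/def2-SVP in the gas phase.

And where does the step end? It ends at a reaction energy of -19.1 kcal/mol in free energy (harmonic, 1 M) between the separate, relaxed molecules of the two sides at PBE0-D3(BJ)/def2-SVP//B3LYP-D3(BJ)/def2-SVP in the gas phase. For steps of this kind the more reliable ωB97M-V/def2-TZVP puts the barrier about 7 kcal/mol higher than PBE0-D3(BJ)/def2-SVP does.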